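On the left of `C/[CH:2]=[N+:8](/C)[O-:6].CC(=O)[C:1](C)=[CH2:3]>>CC(=O)[C@:1]1(C)[C@H:2](C)[N:8](C)[O:6][CH2:3]1` stand two molecules. In the nitrone, C2 carries a methyl group and a hydrogen and is double-bonded to N8; N8 carries another methyl group and O6, with the formal positive charge on N8 and the formal negative charge on O6. In the alkene, C1 carries a methyl group and an acetyl group and is double-bonded to C3, a methylene end.

Which bonds change on the way to the right-hand side? C2-C1 forms and O6-C3 forms, and a ring closes that holds C1, C2, N8, O6 and C3. C2-N8 drops to a single bond, and C1-C3 drops to a single bond.

As drawn, from left to right, this step is a 1,3-dipolar cycloaddition of a nitrone to an alkene.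

What kind of saddle point connects the two sides? There the reacting atoms form a ring of five atoms; the transition state is exo, with the acetyl group as the reference group, and s-trans. The saddle point and the minima on both sides were optimised at B3LYP-D3(BJ)/def2-SVP, and every other level named below is a single point on those geometries.

How high is the barrier, then, and what does each level make of it? The level is B3LYP-D3(BJ)/def2-SVP in the gas phase, the energies are given in electronic energy and a barrier is counted from the separated molecules, unless something else is named. The level of the optimisation gives a 10.4 kcal/mol barrier in electronic energy above the separated molecules at B3LYP-D3(BJ)/def2-SVP in the gas phase. A single point with a different basis set yields a 16.2 kcal/mol barrier in electronic energy above the separated molecules at B3LYP-D3(BJ)/def2-TZVP//B3LYP-D3(BJ)/def2-SVP in the gas phase. A further single point, with a different functional on that basis set, comes out at a 16.3 kcal/mol barrier in electronic energy above the separated molecules at M06-2X/def2-TZVP//B3LYP-D3(BJ)/def2-SVP in the gas phase.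

And what separates the two sides of the step? For the level of the optimisation, the calculation has a reaction energy that comes to -24.5 kcal/mol in electronic energy between the separate, relaxed molecules of the two sides at B3LYP-D3(BJ)/def2-SVP in the gas phase. The single point with the different basis set yields a reaction energy that comes to -16.6 kcal/mol in electronic energy between the separate, relaxed molecules of the two sides at B3LYP-D3(BJ)/def2-TZVP//B3LYP-D3(BJ)/def2-SVP in the gas phase. The single point with the different functional gives a reaction energy that comes to -26.8 kcal/mol in electronic energy between the separate, relaxed molecules of the two sides at M06-2X/def2-TZVP//B3LYP-D3(BJ)/def2-SVP in the gas phase.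

How far, finally, does each single-point barrier stand from the barrier of the optimisation level? Taking the single points in the same order, with B3LYP-D3(BJ)/def2-SVP as the reference, B3LYP-D3(BJ)/def2-TZVP//B3LYP-D3(BJ)/def2-SVP gives a barrier, counted from the separated molecules, that is 5.8 kcal/mol higher, in electronic energy in the gas phase. For the remaining single point, with B3LYP-D3(BJ)/def2-SVP as the reference, M06-2X/def2-TZVP//B3LYP-D3(BJ)/def2-SVP gives a barrier, counted from the separated molecules, that is 5.9 kcal/mol higher, in electronic energy in the gas phase.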